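`CC(C)O[C:7]1=[CH:9][C:5](=[O:3])[C:10](=[O:6])[O:2]1>>CC(C)O[C:7]([CH:9]=[C:5]=[O:3])=[O:2].[C-:10]#[O+:6]`

`FC(F)[C:7]1=[CH:9][C:5](=[O:3])[C:10](=[O:6])[O:2]1>>FC(F)[C:7]([CH:9]=[C:5]=[O:3])=[O:2].[C-:10]#[O+:6]`

Taken from left to right as drawn, the one reaction is a loss of carbon monoxide from a furan-2,3-dione to an alpha-oxoketene and so is the other.

Both reactions start from one molecule, a five-membered ring of the atoms O2, C7, C9, C5 and C10, with a double bond between C7 and C9 and carbonyl oxygens O3 on C5 and O6 on C10. Both end in two molecules: carbon monoxide, made of C10 and O6, and an open chain that runs O2, C7, C9, C5, O3. Two bonds break, O2-C10 and C10-C5, and the ring is gone. The right-hand side joins no new pair of atoms; its new features are changes of bond type between atoms already bonded. O2-C7 rises to a double bond and C5-C9 rises to a double bond, while C9-C7 drops to a single bond. C10-O6, double on the left-hand side, is triple on the right-hand side. The one group that is changed stands on C7 on each side: the isopropoxy member carries an isopropoxy group there, joined through its oxygen, and the difluoromethyl member a difluoromethyl group, joined through its carbon. C7 is thus an atom of O2-C7 and C9-C7, and neither broken bond touches it; its neighbour O2 is an end of O2-C10.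

The same structures, optimised at B3LYP-D3(BJ)/def2-SVP, are used for both kinds of energy, and the harmonic frequencies come from that level; for both members the reaction energy is taken between the separate, relaxed molecules of the two sides, right-hand side less left-hand side; lower means more negative or less positive, and a lower member is named only where the two differ by more than 1.0 kcal/mol; neither the level nor the medium changes: each number is a reaction energy at B3LYP-D3(BJ)/def2-SVP in the gas phase; the conditions behind a free energy are an ideal gas at 1 atm for each molecule, and 298.15 K; where one molecule becomes two, vibration is traded for the free motion of a further molecule, and the entropy so gained puts the reaction energy in free energy below the electronic one.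

The isopropoxy member has a reaction energy of 9.7 kcal/mol in electronic energy, the difluoromethyl member one of 16.5 kcal/mol; the isopropoxy member's reaction energy is the lower of the two, by 6.8 kcal/mol.

Taken in free energy, the reaction energy is -5.6 kcal/mol in the isopropoxy member's case and 0.8 kcal/mol in the difluoromethyl member's; the difference comes to 6.4 kcal/mol, and the lower value belongs to the isopropoxy member.

The difference, the difluoromethyl member's reaction energy less the isopropoxy member's, is itself a reaction energy: that of a formal exchange, the difluoromethyl member's reaction run forwards and the isopropoxy member's run backwards.

From electronic energy to free energy, -15.3 kcal/mol is the shift of the isopropoxy member's reaction energy and -15.7 kcal/mol that of the difluoromethyl member's; the difference between the two changes by 0.4 kcal/mol, from +6.8 kcal/mol to +6.4 kcal/mol.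

The count for this class covers 341 pairs built from 235 reactions: by size, reaction energies shift by 15.7 kcal/mol in the median and differences change by 0.3 kcal/mol; eight in ten differences change by no more than 0.6 kcal/mol; a lower member is named in electronic energy in 196 pairs; in free energy that member stays lower in 188, gives way in none, and the call is too close in 8; that count includes this pair.

Looking ahead to the next pair of this class, carry the difference in electronic energy over unchanged; eight times out of ten the difference in free energy lies within 0.6 kcal/mol of that; in 188 of the 196 ranked pairs the lower member stays the same; single reaction energies are shifted at least twice as much, 15.7 kcal/mol against 0.3 kcal/mol in the median; whether the harmonic treatment is right in itself, these counts do not say.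

Held against that rule, this pair's difference changes by 0.4 kcal/mol, within the rule's 0.6 kcal/mol; in electronic energy as in free energy, the lower reaction energy belongs to the isopropoxy member.

How often such an estimate holds was counted on some computed cases of the class; for further cases it may hold less often.

The electronic reaction energies are better taken from ωB97M-V/def2-TZVP, which on the same geometries gives +2.4 kcal/mol for the isopropoxy member and +9.9 kcal/mol for the difluoromethyl member. In free energy that makes -5.8 kcal/mol for the difluoromethyl member, which is downhill, not uphill.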